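`FC(F)(F)[C:6]#[N+:5][N-:4]c1ccccc1.C[CH:9]=[O:2]`

The ring of atoms in which the bonds change has five members, O2, C6, N5, N4 and C9, and the reaction that closes it is drawn as `FC(F)(F)[C:6]#[N+:5][N-:4]c1ccccc1.C[CH:9]=[O:2]>>C[C@@H:9]1[N:4](c2ccccc2)[N:5]=[C:6](C(F)(F)F)[O:2]1`. As drawn, from left to right, this step is a 1,3-dipolar cycloaddition of a nitrile imine to a carbonyl group.

On the left stand two molecules. The nitrile imine `FC(F)(F)[C:6]#[N+:5][N-:4]c1ccccc1` is an open chain of C6, N5 and N4 in which C6 is triply bonded to N5, N5 bears a formal positive charge and N4 a formal negative charge. C6 carries the trifluoromethyl group and N4 the phenyl group, one substituent at each end of the chain. The partner, acetaldehyde `C[CH:9]=[O:2]`, has its carbonyl double bond between C9 and O2, and C9 carries a methyl group and a hydrogen atom. On the right stands a single molecule, `C[C@@H:9]1[N:4](c2ccccc2)[N:5]=[C:6](C(F)(F)F)[O:2]1`, with a five-membered ring. Two bonds form: C6-O2 joins the carbon end of the chain to the carbonyl oxygen, and N4-C9 joins the nitrogen end of the chain to the carbonyl carbon. C6-N5 drops to a double bond, and O2-C9 drops to a single bond. The formal charges on N5 and N4 are absent from the product as drawn, and C9 is drawn there as a stereocentre of one defined configuration.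

Throughout this class two molecules become one; a single level serves throughout, B3LYP-D3(BJ)/def2-SVP in the gas phase, for geometries and harmonic frequencies too; each reaction energy is the difference between the separate, relaxed molecules of the two sides: what the product side has, less what the reactant side has. This step's reaction energy is -52.4 kcal/mol in electronic energy and -47.7 kcal/mol with zero-point energy: a correction of +4.7 kcal/mol. The correction is a change in zero-point energy, the energy that every vibration keeps even at absolute zero: where two molecules join, part of their translation and rotation turns into new vibrations, which add to the product side's zero-point energy. For the 22,029 computed steps of whatever class in which two molecules become one, the largest with 28 non-hydrogen atoms, the median of the corrections is +4.5 kcal/mol and four in five fall between +3.4 kcal/mol and +5.6 kcal/mol; for a similar step of a class not counted here: add 4.5 kcal/mol to its electronic reaction energy; margin 1.1 kcal/mol. That margin comes from the classes counted, most of them cycloadditions, and holds less often outside them. Narrowed to this class (67 counted steps) the median correction is +5.2 kcal/mol and four in five fall between +4.2 kcal/mol and +6.3 kcal/mol; the step told here stands inside that range. To estimate the reaction energy with zero-point energy of a further step of this class, add 5.2 kcal/mol to its electronic reaction energy and allow 1.1 kcal/mol, that range's farthest reach from its median; the two margins come from how far the corrections scatter; the error of the level itself is in neither. Here the rule by the count of molecules yields -47.9 kcal/mol and the calculation -47.7 kcal/mol: a gap of 0.2 kcal/mol, inside that rule's margin of 1.1 kcal/mol. By the class's median, -52.4 kcal/mol plus 5.2 kcal/mol, the estimate for this step is -47.2 kcal/mol: a gap of 0.5 kcal/mol to the computed -47.7 kcal/mol, inside the class's margin of 1.1 kcal/mol; on this step the rule by the count of molecules is the closer of the two.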